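In `Fc1cc(F)cc(-c2c[c:4]([O:1][CH2:5][CH:10]=[CH2:11])[cH:3][cH:8][cH:6]2)c1>>Fc1cc(F)cc(C2=C[C:4](=[O:1])[C@H:3]([CH2:11][CH:10]=[CH2:5])[CH:8]=[CH:6]2)c1`, the reactant is an allyl aryl ether: O1 stands on ring carbon C4 and carries the allyl chain, whose methylene carbon C5 is bonded to O1 and to C10, and C10 holds the double bond to the terminal carbon C11. C4 has two ring neighbours that bear hydrogen: C3, and an unlabelled carbon bonded to the ring carbon that holds the difluorophenyl group. From C3 the ring runs on through C8 and C6 to that same aryl-bearing carbon, which lies opposite C3. No bond of the fluorinated ring changes in this step.

The product shows what must happen. C3 now holds a hydrogen and an allyl chain, so C3-C11 forms. O1 is bonded to C4 alone, so O1-C5 breaks. The chain arrives inverted: C11, the terminal carbon of the ether, is the ring-bound methylene of the product, and C5 is its new terminal carbon. C5-C10 therefore rises to a double bond, and C10-C11 drops to a single bond. In the ring, O1 has become a carbonyl oxygen on C4, and C3 is a saturated stereocentre, so the ring as drawn is a cyclohexadienone. The step is a Claisen rearrangement that ends at this cyclohexadienone. At the saddle point C3, C4, O1, C5, C10 and C11 form a ring of six atoms in the shape of a chair, and C8 and C6 stand outside that ring. How high is this saddle point?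

No structure was relaxed in a solvent: each number there rests on single points at the gas-phase geometries and is set against the gas phase; energies are electronic, at B3LYP-D3(BJ)/def2-SVP, the barrier counted from the minimum at the reactant end of the path; 0.5 kcal/mol or less counts as about the same. The calculation gives this rearrangement a barrier of 34.4 kcal/mol in the gas phase. For acetonitrile, the conductor-like model lowers the barrier by 1.9 kcal/mol; SMD lowers it by 1.4 kcal/mol. For toluene, the conductor-like model lowers the barrier by 1.0 kcal/mol; SMD lowers it by 0.8 kcal/mol. Acetonitrile leaves the barrier 0.9 kcal/mol below where toluene leaves it, both in the conductor-like model. By charge is meant the IAO charge. The labelled atoms are O1, the ring carbons C3, C4, C6 and C8, and the allyl carbons C5, C10 and C11; at them C3-C11 forms, O1-C5 breaks, C4-O1 rises to a double bond, C5-C10 rises to a double bond, C3-C4 drops to a single bond, C10-C11 drops to a single bond, C3-C8 drops to a single bond, and C8-C6 rises to a double bond. The labelled atoms bear 0.21 e more charge, whatever its sign, at the transition state than at the reactant end of the path. Of every 100 steps computed alike whose labelled atoms bear over 0.10 e more charge, signs aside, at the transition state, acetonitrile in the conductor-like model lowers the barrier in 64, leaves it about the same in 21 and raises it in 15: this step is one of the 64 with the lower barrier; in SMD acetonitrile lowers this step's barrier.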